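Question: for the exchange `[H]/N=[CH:8]\C.C[N:2](O)[C:6](=O)O>>[H]/N=[C:8](\C)[N:2](C)O.O=[CH:6]O`, how close does a forecast made from the structures alone come to the calculated transition state and its barrier?

The forecaster could see the two reactants, the two products, the list of bonds that change and the kind of answer that was wanted. It could see no energy, no distance and no bond order from the calculation. To name the molecules, partner A is `[H]/N=[CH:8]\C`, which bears H8 and C8, and partner B is `C[N:2](O)[C:6](=O)O`, which bears N2 and C6. Read off the drawn structures, C8 carries H8, a methyl group and the double bond to the imine nitrogen. N2 carries a methyl group, a hydroxyl group and the carboxyl carbon C6. Four bonds change. C8-H8 breaks and N2-C6 breaks. C6-H8 forms and N2-C8 forms. The reacting atoms C8, H8, C6 and N2 make up a ring of four atoms at the transition state.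

From this the forecaster reasoned that both old bonds would loosen and both new bonds would form in one motion through that ring. It thought that the orbitals would overlap poorly at the angles such a ring demands. The forecaster argued that the lone pair on N2 was partly tied into the neighbouring carbonyl group, and that this tie would have to be given up on the way. The shift of H8 between two carbon atoms was thought to be unfavourable as well. For these reasons the forecaster expected a high barrier. The forecaster judged the products to be about as stable as the reactants, so it expected a transition state near the middle of the path. For the geometry, the forecaster pictured H8 shared between C8 and C6, and it expected N2-C6 to be strongly stretched.

Now the calculated geometry, beginning with the hydrogen. The optimised path starts from a C8-H8 distance of 1.10 Å at the reactant end of the path, and the saddle point has a C8-H8 distance of 1.37 Å at the transition state. The forecast of 1.45 Å for C8-H8 came out 0.08 Å too long, which counts as a hit. On its other side the hydrogen finds a C6-H8 distance of 1.61 Å.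

The nitrogen is the second bridging atom. Its old bond begins with an N2-C6 distance of 1.37 Å at the reactant end of the path and shows an N2-C6 distance of 1.57 Å at the transition state. On that distance, the forecast of 2.00 Å for N2-C6 came out 0.43 Å too long. The new contact of the nitrogen shows an N2-C8 distance of 1.58 Å.

How far has each bond come? A convention is needed here: by bond order is meant the Wiberg bond order in the IAO basis, by charge the IAO charge, at B3LYP-D3(BJ)/def2-SVP. For the two forming bonds, N2-C8 has covered 70% of the way to its product bond order at the transition state, while C6-H8 has covered 31% of the way to its product bond order. For the two breaking bonds, C8-H8 has covered 46% of the way to its product bond order, and N2-C6 has covered 37% of the way to its product bond order. Over the whole ring, the four forming and breaking bonds have made 46% of their change in bond order on average. As to where the saddle point lies on the path, the blind forecast that the transition state would be central holds: the transition state is central.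

Electrons also move between the two molecules: partner B has given up 0.23 e of charge at the transition state.

The energies come last, and they too need a convention: the level is ωB97M-V/def2-TZVP//B3LYP-D3(BJ)/def2-SVP in the gas phase and the energies are given in electronic energy, unless something else is named; a barrier is counted from the complex of the two partners. From one end of the path to the other the calculation finds a reaction energy of 4.1 kcal/mol in electronic energy between the minima at the two ends of the path at ωB97M-V/def2-TZVP//B3LYP-D3(BJ)/def2-SVP in the gas phase. The climb to the ring of four atoms comes out as an 83.2 kcal/mol barrier in electronic energy above the complex of the two partners at ωB97M-V/def2-TZVP//B3LYP-D3(BJ)/def2-SVP in the gas phase. The blind forecast of 62.0 kcal/mol for the barrier in electronic energy above the complex of the two partners at ωB97M-V/def2-TZVP//B3LYP-D3(BJ)/def2-SVP in the gas phase came out 21.2 kcal/mol too low.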